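Three bonds are redrawn in `C[S@@:4](=[O:1])[C@H:6]1CC[CH2:3]1>>C[S:4][OH:1].C1C[CH:3]=[CH:6]1`. H3-O1 forms, H3-C3 breaks and C6-S4 breaks, while C3-C6 rises to a double bond and S4-O1 drops to a single bond. The reactant `C[S@@](=O)C1CCC1` carries a methyl sulfinyl group on a ring of four carbon atoms. S4 is bonded to C6, and C3 is the ring neighbour of C6 and holds H3. O1 is bonded to S4 alone. The atoms O1, S4, C6, C3 and H3 are thus linked in one chain within a single molecule, and the hydrogen at one end of the chain passes to the oxygen at the other end. What leaves is `C[S:4][OH:1]`, in which S4 keeps its methyl group and O1 now bears the former H3. What remains is `C1=CCC1`, with the new double bond inside the four-membered ring.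

There is one reactant and no second partner. How high does the saddle point of this step lie? From which minimum is that height counted? How does the answer depend on the functional and basis set applied to the same geometries, and on a surrounding medium? A convention is needed to begin with: unless something else is named, an energy here is an electronic energy at ωB97M-V/def2-TZVP on geometries from B3LYP-D3(BJ)/def2-SVP in the gas phase, and a barrier is counted from the reactant at its lowest located minimum.

On these terms the elimination has a 39.8 kcal/mol barrier in electronic energy above the reactant at its lowest located minimum at ωB97M-V/def2-TZVP//B3LYP-D3(BJ)/def2-SVP in the gas phase. A second starting point is the minimum to which the path leads back from the saddle point, and counting from it gives a 39.8 kcal/mol barrier in electronic energy above the minimum at the reactant end of the path at ωB97M-V/def2-TZVP//B3LYP-D3(BJ)/def2-SVP in the gas phase.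

Next comes the level of theory. In the comparison, with the saddle point and the minima on both sides kept as optimised at B3LYP-D3(BJ)/def2-SVP, the barrier in electronic energy above the reactant at its lowest located minimum in the gas phase comes to 27.5 kcal/mol at B3LYP-D3(BJ)/def2-SVP, 33.2 kcal/mol at M06-2X/6-311+G(d,p), 36.5 kcal/mol at PBE0-D3(BJ)/def2-TZVP, 40.0 kcal/mol at ωB97X-D/def2-TZVP and 39.8 kcal/mol at ωB97M-V/def2-TZVP. Each entry can be set against the value at the level of the geometries. For one of them, in electronic energy in the gas phase, the change from B3LYP-D3(BJ)/def2-SVP to M06-2X/6-311+G(d,p)//B3LYP-D3(BJ)/def2-SVP raises the barrier, counted from the reactant at its lowest located minimum, by 5.7 kcal/mol. For another, in electronic energy in the gas phase, the change from B3LYP-D3(BJ)/def2-SVP to PBE0-D3(BJ)/def2-TZVP//B3LYP-D3(BJ)/def2-SVP raises the barrier, counted from the reactant at its lowest located minimum, by 9.0 kcal/mol. For a third, in electronic energy in the gas phase, the change from B3LYP-D3(BJ)/def2-SVP to ωB97X-D/def2-TZVP//B3LYP-D3(BJ)/def2-SVP raises the barrier, counted from the reactant at its lowest located minimum, by 12.5 kcal/mol.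

The medium remains, treated by two continuum models for each of two solvents. For toluene, going from the gas phase to a conductor-like polarizable continuum model of toluene at B3LYP-D3(BJ)/def2-SVP, in electronic energy, raises the barrier, counted from the reactant at its lowest located minimum, by 1.5 kcal/mol. With the other model of the same solvent, going from the gas phase to the SMD (solvation model based on density) continuum model of toluene at B3LYP-D3(BJ)/def2-SVP, in electronic energy, moves the barrier, counted from the reactant at its lowest located minimum, by 0.5 kcal/mol, which counts as about the same. For acetonitrile, going from the gas phase to a conductor-like polarizable continuum model of acetonitrile at B3LYP-D3(BJ)/def2-SVP, in electronic energy, raises the barrier, counted from the reactant at its lowest located minimum, by 2.8 kcal/mol. Finally, going from the gas phase to the SMD (solvation model based on density) continuum model of acetonitrile at B3LYP-D3(BJ)/def2-SVP, in electronic energy, raises the barrier, counted from the reactant at its lowest located minimum, by 1.8 kcal/mol.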